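In `C[C:1]1(C)[CH:8]=[CH:7][C:4](C2CC2)=[CH:5][S:9]1>>C[C:1](C)=[CH:8]/[CH:7]=[C:4](/C1CC1)[CH:5]=[S:9]`, does S9-C1 have to break, and which bonds have to be made?

The step drawn here, read from left to right, is a six-electron ring opening of a 2H-thiopyran, in which the bond from sulfur to the saturated ring carbon breaks, to an open-chain thiocarbonyl compound with a cis middle double bond.

Good question, and the answer starts at sulfur. S9-C1 is the one bond that breaks, and no bond forms between atoms that are unbonded in the reactant. The reactant is a six-membered ring of five carbons and one sulfur, joined in the order S9, C1, C8, C7, C4, C5 and back to S9. S9 has two single bonds, one to C1 and one to C5. C1 is the saturated ring carbon and bears two methyl groups. C8 and C7 each bear one hydrogen and share a double bond. C4 bears a cyclopropyl group and shares a double bond with C5, which bears one hydrogen. Now take the bonds of the drawn product one at a time. S9-C5 rises to a double bond, and C4-C5 drops to a single bond. C7-C4 rises to a double bond, and C8-C7 drops to a single bond. C1-C8 rises to a double bond. In the open chain S9 is bonded to C5 alone, C1 stands at the other end with its two methyl groups, and C7-C4 is the middle one of three double bonds.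

Measured from the reactant at its lowest located minimum, the two barriers share one level, B3LYP-D3(BJ)/def2-SVP, which also gave geometries and harmonic frequencies; the gas counts as ideal, 1 atm, 298.15 K; in this class one molecule passes through the saddle point. To reach a free energy of activation the electronic barrier is corrected for zero-point energy, for thermal enthalpy and, through minus the temperature times its change, for entropy. This step's barrier goes from 24.4 kcal/mol in electronic energy to 22.4 kcal/mol in free energy: by -2.0 kcal/mol. The entropy term alone comes to -0.6 kcal/mol: a single molecule keeps its translation and nearly all its rotation on the way to the saddle point. 53 steps counted for the class: a median correction of -1.6 kcal/mol, four in five between -2.2 kcal/mol and -1.4 kcal/mol; this step's correction lies inside that range. For a further step of the class: its electronic barrier less 1.6 kcal/mol, margin 0.6 kcal/mol: enough in at least four of five counted steps. What the median correction gives here, 22.8 kcal/mol, misses the computed 22.4 kcal/mol by 0.4 kcal/mol: inside the margin. On the same geometries the more reliable ωB97M-V/def2-TZVP gives this step an electronic barrier of 32.9 kcal/mol.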